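What does one group on an alkyne carbon do to the barrier of this ring closure? I start with the cyano member, drawn with its labels: `C[C:6](C)=[C:2]=O.C[C:4]#[C:3]C#N>>C[C:6]1(C)[C:2](=O)[C:3](C#N)=[C:4]1C`. Now the 2-furyl member: `C[C:6](C)=[C:2]=O.C[C:4]#[C:3]c1ccco1>>C[C:6]1(C)[C:2](=O)[C:3](c2ccco2)=[C:4]1C`. Both take the same ketene, `CC(C)=C=O`. The product is drawn with a four-membered ring.

I read the bonds off the drawing. C6-C4 forms. C2-C3 forms. C6-C2 drops to a single bond. C3-C4 is triple in the alkyne and double in the ring. The cyano group and the 2-furyl group both stand on C3, and C3 gains a bond. The one change therefore sits directly on a reacting atom.

That leaves three questions. What happens to the barrier? Which new bond has come further in each member? Where does the charge sit on the reacting carbons?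

The barrier comes first, and for that I need an energy convention: unless something else is named, an energy here is an electronic energy at ωB97M-V/def2-TZVP on geometries from B3LYP-D3(BJ)/def2-SVP in the gas phase, and a barrier is counted from the separated molecules. The calculation finds that from the 2-furyl member to the cyano member the barrier in electronic energy above the separated molecules at ωB97M-V/def2-TZVP//B3LYP-D3(BJ)/def2-SVP in the gas phase goes up by 6.5 kcal/mol, from 25.2 kcal/mol to 31.7 kcal/mol.

Now I look at each transition state. Here charges are IAO charges and bond orders are Wiberg bond orders in the IAO basis, at B3LYP-D3(BJ)/def2-SVP. On the position along the path, the transition state is early in both members.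

I start at C2-C3, the new bond on the varied carbon, then go to C6-C4. For the 2-furyl group, at the transition state of the 2-furyl member, C6-C4 is less advanced than C2-C3. Turning to the cyano group, at the transition state of the cyano member, C2-C3 is further along than C6-C4.

How evenly do the two new bonds grow? I compare the two members directly: the synchronicity at the transition state of the 2-furyl member, 0.44, is smaller than that at the transition state of the cyano member, 0.54. One finding covers the mean progress and the central ketene carbon: the two members are about the same in the mean share of their change in bond order that the two forming bonds have made and the charge on C2, all at the transition state.

Next I take the remaining reacting carbons one at a time. At the varied carbon, the charge on C3 at the transition state of the 2-furyl member, -0.03 e, is more positive than that at the transition state of the cyano member, -0.08 e. At its alkyne neighbour, the charge on C4 at the transition state of the 2-furyl member, 0.09 e, is more negative than that at the transition state of the cyano member, 0.13 e. At the carbon with the two methyl groups, the charge on C6 at the transition state of the cyano member, -0.07 e, is more positive than that at the transition state of the 2-furyl member, -0.10 e.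

Where does the step end? In the calculation, the reaction energy in electronic energy between the separate, relaxed molecules of the two sides at ωB97M-V/def2-TZVP//B3LYP-D3(BJ)/def2-SVP in the gas phase for the 2-furyl member, -47.8 kcal/mol, is lower than that for the cyano member, -45.0 kcal/mol.

One comparison of computed barriers remains. The barrier in electronic energy above the separated molecules at B3LYP-D3(BJ)/def2-SVP in the gas phase for the 2-furyl member, 19.1 kcal/mol, is lower than that for the cyano member, 26.4 kcal/mol.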